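In the ketene `O=[C:9]=[CH:1]Cl`, C9 carries the outer oxygen and is doubly bonded to C1, and C1 bears a chlorine and a hydrogen. C9 bears no hydrogen at all. In the aldehyde `CC(C)OC[CH:7]=[O:2]`, C7 is doubly bonded to O2 and bears a hydrogen and a methylene group. That methylene is joined to an ether oxygen, and the ether oxygen to an isopropyl group.

Which bonds have to change on the way to the product? The whole reaction is `O=[C:9]=[CH:1]Cl.CC(C)OC[CH:7]=[O:2]>>CC(C)OC[C@H:7]1[C@@H:1](Cl)[C:9](=O)[O:2]1`. The product `CC(C)OC[C@@H:7]1[O:2][C:9](=O)[C@@H:1]1Cl` holds a four-membered ring of three carbons and one oxygen. Reading round that ring gives C7, C1, C9 and O2. C1 keeps its chlorine, C7 keeps the ether side chain, and C9 keeps its outer oxygen as a carbonyl group outside the ring. Two bonds form: C1-C7 joins the chlorine-bearing carbon to the aldehyde carbon, and C9-O2 joins the central carbon of the ketene to the aldehyde oxygen. C1-C9 drops to a single bond, and C7-O2 drops to a single bond as well.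

What do the two pairs of atoms look like on the climb? Two conventions come in here. The level is B3LYP-D3(BJ)/def2-SVP in the gas phase and the energies are given in electronic energy, unless something else is named; a barrier is counted from the complex of the two partners. The bond orders are of Wiberg's kind, in the IAO basis. The atoms to watch are C9 with O2 and C1 with C7, the two pairs that end up bonded. 26% into the stretch of the path in which the bonds change, the electronic energy at B3LYP-D3(BJ)/def2-SVP in the gas phase stands at 18.2 kcal/mol above the complex of the two partners; C1-C7 is 2.71 Å long (bond order 0.08), C9-O2 is 1.81 Å long (0.35).

Where on the path does the top stand? The transition state lies at 45% of the stretch of the path in which the bonds change, and judged by how far the bond changes have come, the transition state is central.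

How high is that top? The calculation places the saddle point at a barrier in electronic energy above the complex of the two partners at B3LYP-D3(BJ)/def2-SVP in the gas phase that comes to 22.0 kcal/mol. Right beside it stands a barrier in electronic energy above the complex of the two partners at ωB97M-V/def2-TZVP//B3LYP-D3(BJ)/def2-SVP in the gas phase that comes to 26.2 kcal/mol.

What do the same two pairs of atoms look like once the top is passed? The next place to look is a short way down the far side. 50% into the stretch of the path in which the bonds change, the electronic energy at B3LYP-D3(BJ)/def2-SVP in the gas phase stands at 21.8 kcal/mol above the complex of the two partners; C1-C7 is 2.46 Å long (bond order 0.36), C9-O2 is 1.52 Å long (0.72).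

Does anything interrupt the path between the two molecules and the ring? The computed profile answers this directly: the path has a single stage.

Do the two new bonds change at one time, or one after the other? Each bond has its own midpoint on the path. C9-O2 reaches half of its change at 37% of the stretch of the path in which the bonds change, and C1-C7 reaches half of its change at 59% of that stretch. Along the path C1-C7 lags behind C9-O2.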